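The reactant is a beta-hydroxy ketone with a vinyl group on its carbinol carbon, and the step as drawn is `C=[CH:2][CH:8](C(C)(C)[C:7](C)=[O:1])[OH:5]>>C=[CH:2][C:7](C)(C(C)(C)[CH:8]=[O:5])[OH:1]`. The bonds that change in this step: a carbon-carbon bond forms, a hydrogen-oxygen bond forms, a carbon-carbon bond breaks, a hydrogen-oxygen bond breaks, a carbon-oxygen single bond becomes a double bond and a carbon-oxygen double bond becomes a single bond; the members of its class, steps that start from one molecule, drawn from two public data sets and recomputed here, share this pattern. For the class it counts which bonds change and which of them share an atom, nothing else in the molecule; no member has more than 10 non-hydrogen atoms. In the reactant, C8 bears the hydroxyl group, O5 with its hydrogen H5, along with one hydrogen and the vinyl group, which is attached through its inner carbon C2. The remaining neighbour of C8 is a quaternary carbon with two methyl groups, and this carbon also holds the ketone carbon C7. C7 carries a methyl group and the carbonyl oxygen O1. C7 and C8 are separated by that one quaternary carbon, and O1 and O5 are the only two oxygen atoms of the molecule. The vinyl group passes from C8 to C7: C8-C2 breaks and C7-C2 forms. H5 passes from O5 to O1: O5-H5 breaks and O1-H5 forms. C8-O5 rises to a double bond, and C7-O1 drops to a single bond. At the saddle point the reacting atoms C2, C7, O1, H5, O5 and C8 form a ring of six atoms. The product is a beta-hydroxy aldehyde: C8 is now the aldehyde carbon, bearing O5 and one hydrogen, and C7 is a tertiary carbinol carbon bearing the vinyl group, the methyl group, the hydroxyl group on O1 and the quaternary carbon. The geometries come from B3LYP-D3(BJ)/def2-SVP; the barriers, electronic energies in the gas phase, count from the minimum at the reactant end of the path. The barrier of this step: 59.1 kcal/mol at B3LYP/def2-SVP; 58.5 kcal/mol at B3LYP-D3(BJ)/def2-SVP; the move, -0.6 kcal/mol. The class's own record, 178 steps computed alike: a median move of -0.9 kcal/mol, eight of ten from -1.9 kcal/mol to 0.0 kcal/mol: this step lies inside that span. Here the allowance outweighs the class's median move, -0.9 kcal/mol; what carries over to a next step computed alike is the barrier at B3LYP/def2-SVP plus the class's median, with an allowance of 1.0 kcal/mol, as an estimate of the barrier at B3LYP-D3(BJ)/def2-SVP: eight of ten or more of the counted steps lay inside. If nothing is added, this step's barrier at B3LYP/def2-SVP is 0.6 kcal/mol off the one at B3LYP-D3(BJ)/def2-SVP; once the median is added the distance is 0.3 kcal/mol (the sum: 58.2 kcal/mol): within the allowance. The 178 steps counted include this step.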